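In `CC(C)(C)[C:7]#[N+:1][N-:3]C.CO[CH:8]=[CH2:4]>>CO[C@H:8]1[C:7](C(C)(C)C)=[N:1][N:3](C)[CH2:4]1` the carbon C7 carries a tert-butyl group and is bound to N1, which bears the formal positive charge. N3, with the formal negative charge, carries a methyl group. On the other partner a methoxy group stands on C8, and C4 is a bare methylene end. Two bonds form, C7-C8 and N3-C4, while C7-N1 drops from a triple to a double bond and C8-C4 drops to a single bond. A ring of five atoms closes, so the two substituted carbons C7 and C8 become ring neighbours. The step drawn here, read from left to right, is a 1,3-dipolar cycloaddition of a nitrile imine to an alkene.

The forecaster reasoned that the methoxy group makes the alkene electron rich, with the largest occupied-orbital coefficient on C4. It reasoned that the empty orbital of the other partner is largest on C7, and that the natural pairing would join C4 to C7. The pairing as drawn should lack that orbital match, and it should also bring the tert-butyl group close to the methoxy-bearing carbon. The forecaster concluded that both effects would raise the barrier above that of a nitrile imine with a simple alkene. The forecaster reasoned that trading two pi bonds for two sigma bonds would make the step strongly downhill. The forecaster judged that the neighbouring tert-butyl and methoxy groups would trim that energy slightly.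

How high is the climb? The level is ωB97M-V/def2-TZVP//B3LYP-D3(BJ)/def2-SVP in the gas phase, the energies are given in electronic energy and a barrier is counted from the separated molecules, unless something else is named. The climb to the saddle point comes to an 8.8 kcal/mol barrier at ωB97M-V/def2-TZVP//B3LYP-D3(BJ)/def2-SVP in the gas phase, in electronic energy, above the separated molecules. The blind forecast of 16.0 kcal/mol for the barrier in electronic energy above the separated molecules at ωB97M-V/def2-TZVP//B3LYP-D3(BJ)/def2-SVP in the gas phase was 7.2 kcal/mol too high.

A barrier needs a starting point, and the two partners offer a second one. Starting from the minimum at the reactant end of the path, the calculation arrives at a 14.2 kcal/mol barrier at ωB97M-V/def2-TZVP//B3LYP-D3(BJ)/def2-SVP in the gas phase, in electronic energy, above the complex of the two partners. Counted from the complex of the two partners the barrier in electronic energy at B3LYP-D3(BJ)/def2-SVP in the gas phase is 7.2 kcal/mol higher than counted from the separated molecules. Keep basis-set superposition in mind: with a double-zeta basis, partners that sit close use each other's basis functions, so the complex and the saddle point both come out a few kcal/mol too low relative to the separated molecules.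

The structures now stay fixed while the method changes. One set of structures, the saddle point and the minima on both sides as optimised at B3LYP-D3(BJ)/def2-SVP, gives a barrier in electronic energy above the separated molecules in the gas phase of 4.6 kcal/mol at B3LYP-D3(BJ)/def2-SVP, 7.7 kcal/mol at M06-2X/6-311+G(d,p), 10.1 kcal/mol at M06-2X/def2-TZVP, 7.3 kcal/mol at ωB97X-D/def2-SVP and 8.8 kcal/mol at ωB97M-V/def2-TZVP. Each of these figures can be set against the one from the method of the geometries. From B3LYP-D3(BJ)/def2-SVP to M06-2X/6-311+G(d,p)//B3LYP-D3(BJ)/def2-SVP the barrier, counted from the separated molecules, rises by 3.1 kcal/mol; both barriers are in electronic energy in the gas phase. From B3LYP-D3(BJ)/def2-SVP to M06-2X/def2-TZVP//B3LYP-D3(BJ)/def2-SVP the barrier, counted from the separated molecules, rises by 5.5 kcal/mol; both barriers are in electronic energy in the gas phase. From B3LYP-D3(BJ)/def2-SVP to ωB97X-D/def2-SVP//B3LYP-D3(BJ)/def2-SVP the barrier, counted from the separated molecules, rises by 2.7 kcal/mol; both barriers are in electronic energy in the gas phase.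

Two solvents, each under two continuum models, close this survey. Going from the gas phase to a conductor-like polarizable continuum model of acetonitrile at B3LYP-D3(BJ)/def2-SVP, in electronic energy, raises the barrier, counted from the separated molecules, by 2.8 kcal/mol. Going from the gas phase to the SMD (solvation model based on density) continuum model of acetonitrile at B3LYP-D3(BJ)/def2-SVP, in electronic energy, raises the barrier, counted from the separated molecules, by 2.3 kcal/mol. Going from the gas phase to a conductor-like polarizable continuum model of toluene at B3LYP-D3(BJ)/def2-SVP, in electronic energy, raises the barrier, counted from the separated molecules, by 1.5 kcal/mol. Going from the gas phase to the SMD (solvation model based on density) continuum model of toluene at B3LYP-D3(BJ)/def2-SVP, in electronic energy, raises the barrier, counted from the separated molecules, by 1.1 kcal/mol.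

The last question is where the step leads. The calculation assigns it a reaction energy of -60.4 kcal/mol at ωB97M-V/def2-TZVP//B3LYP-D3(BJ)/def2-SVP in the gas phase, in electronic energy, between the minima at the two ends of the path. The same path carries a reaction energy of -53.7 kcal/mol at B3LYP-D3(BJ)/def2-SVP in the gas phase, in electronic energy, between the minima at the two ends of the path. The step also has a reaction energy of -65.8 kcal/mol at ωB97M-V/def2-TZVP//B3LYP-D3(BJ)/def2-SVP in the gas phase, in electronic energy, between the separate, relaxed molecules of the two sides. The blind forecast of -48.0 kcal/mol for the reaction energy in electronic energy between the separate, relaxed molecules of the two sides at ωB97M-V/def2-TZVP//B3LYP-D3(BJ)/def2-SVP in the gas phase was 17.8 kcal/mol too high.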